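The bonds to be made in `COC(=O)[CH:6]=[N+:3]=[N-:2].COC[C:8](C)=[S:1]>>COC[C@:8]1(C)[N:2]=[N:3][C@@H:6](C(=O)OC)[S:1]1` are C6-S1 and N2-C8, and the drawing has none to break outright. As drawn, from left to right, this step is a 1,3-dipolar cycloaddition of a diazo compound to a thiocarbonyl group. The diazo compound `COC(=O)[CH:6]=[N+:3]=[N-:2]` is a methyl ester: C6 carries one hydrogen and the ester group and opens the chain of C6, N3 and N2, with a formal positive charge on N3 and a formal negative charge on the terminal N2. The thiocarbonyl compound `COC[C:8](C)=[S:1]` is a thioketone: C8 carries a methyl group and a methoxymethyl group and is double-bonded to S1. The diazo compound reacts at the two ends of its chain, C6 taking S1 and N2 taking C8. C6-N3 drops to a single bond, and S1-C8 drops to a single bond. The product `COC[C@:8]1(C)[N:2]=[N:3][C@@H:6](C(=O)OC)[S:1]1` has a new five-membered ring of S1, C6, N3, N2 and C8 and carries no formal charges; C6 now bears sulfur, and C8 now bears sulfur and nitrogen as well as its two carbon groups. In this class two molecules meet at the saddle point; its barriers here are measured from the separated molecules, at B3LYP-D3(BJ)/def2-SVP, gas phase, on that level's own geometries and harmonic frequencies. A barrier with zero-point energy is the electronic barrier plus the change in the energy that vibrations retain at absolute zero. This step's barrier: 4.7 kcal/mol in electronic energy, 5.9 kcal/mol with zero-point energy; the correction is +1.2 kcal/mol. Counted over 44 of the class's steps, the correction has a median of +1.4 kcal/mol; the middle four fifths reach from +1.0 kcal/mol to +1.8 kcal/mol; the step told here lies inside that range. A margin of 0.4 kcal/mol around the electronic barrier plus 1.4 kcal/mol took in at least four in five of these steps: keep it for a further step. On this step the rule predicts 6.1 kcal/mol, the calculation finds 5.9 kcal/mol, 0.2 kcal/mol away, inside the margin.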